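In `CC(=O)c1ccc([C@@H:6]2[CH:9]=[CH:5][CH2:8][O:4][S@@:1]2=O)cc1>>CC(=O)c1ccc(/[CH:6]=[CH:9]\[CH:5]=[CH2:8])cc1.O=[S:1]=[O:4]`, a benzene ring sits on C6, and an acetyl group stands para to that point of attachment. The step drawn here, read from left to right, is a retro-hetero-Diels-Alder loss of sulfur dioxide from a sultine to a diene.

What does the reactant hold around its reacting atoms? Its six-membered ring runs C6, C9, C5, C8, O4, S1 and closes back on C6. C6 bears the aryl ring and one hydrogen, and it is bonded to S1 and C9. C9 and C5 each bear one hydrogen and share the ring's double bond. C8 is a methylene carbon between C5 and O4. S1 is bonded to C6 and O4 and carries a second oxygen outside the ring, doubly bonded and unlabelled. C6 and S1 are both drawn as stereocentres.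

Which bonds are lost? Two bonds break, C6-S1 and C8-O4. These are the two bonds that tie the sulfur-oxygen unit to the carbon chain. The four carbons C6, C9, C5 and C8 stay linked as one chain, and no bond forms between atoms that were unbonded in the reactant.

What is new in the products? C6-C9 rises to a double bond, C5-C8 rises to a double bond, and C9-C5 drops to a single bond. The chain is now a diene with the aryl ring on C6 and a methylene end at C8, and the C6-C9 double bond is drawn cis. O4-S1 rises to a double bond, and S1 departs as sulfur dioxide with O4 and its unlabelled oxygen.

How are the reacting atoms arranged at the saddle point? They form a ring of six atoms, and the transition state is exo.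

Counted from the reactant at its lowest located minimum: electronic energies, gas phase, geometries from B3LYP-D3(BJ)/def2-SVP throughout.

31.1 kcal/mol at M06-2X/def2-TZVP, 31.7 kcal/mol at ωB97M-V/def2-TZVP: this step's barrier moves by +0.6 kcal/mol between the two.

For that change the class's median is -0.1 kcal/mol over 78 steps computed alike; eight of ten lie between -0.9 kcal/mol and +0.5 kcal/mol; this step lies over the upper end of that span.

Between M06-2X/def2-TZVP and ωB97M-V/def2-TZVP the class's median move is small, -0.1 kcal/mol: on a next step of this class computed alike it is the allowance that counts: 0.8 kcal/mol around the barrier at M06-2X/def2-TZVP with the median added, as in eight of ten or more of these steps.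

For this step the sum is 31.0 kcal/mol and the barrier at ωB97M-V/def2-TZVP 31.7 kcal/mol: 0.7 kcal/mol apart, within the allowance.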